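Which bonds have to be made and broken between the labelled atoms of `C/[N:2]=[CH:9]/[C:1](Br)=[N+:4]=[N-:7]>>C[n:2]1[cH:9][c:1](Br)[n:4][n:7]1`? The step drawn here, read from left to right, is a ring closure of an alpha-diazoimine to a 1,2,3-triazole. One bond has to be made, N2-N7, from the imine nitrogen to the end nitrogen of the diazo group, and the drawing calls for none to be broken outright. The reactant is an open chain. N2 carries a methyl group and is double-bonded to C9, a carbon with one hydrogen. C9 is joined by a single bond to C1, which carries bromine and is the carbon of the diazo group, with C1, N4 and N7 in a row. N4 has the formal positive charge and N7 the formal negative one. The product is a five-membered ring of N2, C9, C1, N4 and N7, with no formal charges. In its Kekulé drawing, N2-C9 and C1-N4 drop to single bonds and C9-C1 rises to a double bond. Barriers are heights above the reactant at its lowest located minimum; the level is B3LYP-D3(BJ)/def2-SVP throughout, and the kind of energy is electronic; nothing was optimised in a solvent model: the gas-phase geometries are kept, and the energy in such a model is computed on them as they are. This step's barrier stands at 7.6 kcal/mol in a conductor-like polarizable continuum model of acetonitrile and at 6.8 kcal/mol in the SMD (solvation model based on density) continuum model of acetonitrile: the change of model shifts the barrier by -0.8 kcal/mol. In the class as counted, 92 steps, eight of ten shifts lie from -0.7 kcal/mol to -0.4 kcal/mol, around a median of -0.6 kcal/mol; this step belongs to those counted and lies below that span. When a further step of the class is taken up, to get the barrier in the SMD model of acetonitrile, take 0.6 kcal/mol off the one in the conductor-like model of acetonitrile, the margin being 0.2 kcal/mol, the farthest that the span runs from its median; such a margin leaves each model's own error aside. For the step at hand, 7.6 kcal/mol less 0.6 kcal/mol gives 7.0 kcal/mol; computed in the SMD model of acetonitrile, the barrier is 6.8 kcal/mol; the two lie 0.2 kcal/mol apart, inside the margin; with nothing taken off the gap would be 0.8 kcal/mol; the margin goes by the span's longer side, so a step past the end that lies nearer the median may still be inside it.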